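How does this open chain close up into two rings, and how high is the pass on the way?

Let us go slowly, and start with the groups on the reacting atoms in the step as drawn, `N#CC[C:6](CCC/[CH:3]=[CH:5]/[CH:9]=[CH2:2])=[CH2:8]>>N#CC[C@:6]12CCC[C@@H:3]1[CH:5]=[CH:9][CH2:2][CH2:8]2`. C6 carries a cyanomethyl arm and a three-carbon tether, and it is double-bonded to C8, a methylene end. The tether runs to C3, which is double-bonded to C5. From C3 a chain of four carbons runs through C5 and C9 to C2, a second methylene end.

The step drawn here, read from left to right, is an intramolecular Diels-Alder reaction.

Reading the two sides against each other, C2-C8 forms and C3-C6 forms, so there are two new bonds. C9-C5 rises to a double bond, while C2-C9, C5-C3 and C8-C6 each drop to a single bond. The product as drawn has a six-membered ring fused to a five-membered ring. On this path the ring fusion is trans.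

What might one say from the structures alone? The forecaster reasoned that both bonds would form in one passage over a single transition state, with no intermediate. The forecaster expected C2-C8 to change before C3-C6. It reasoned that C6 would be held back by carrying both the tether and the cyanomethyl arm. It thought that the cyano group would draw electron density from the alkene and make C8 the natural point of contact for C2. The forecaster reasoned that trading two pi bonds for two sigma bonds would release energy, so the transition state should be central. The forecaster thought that a weakly activated alkene and the trans geometry would both add to the barrier.

Now we follow the path from the reactant end. What follows is electronic energy at B3LYP-D3(BJ)/def2-SVP in the gas phase, with each barrier counted from the minimum at the reactant end of the path, wherever nothing else is named. The charges are IAO charges and the bond orders are of Wiberg's kind, in the IAO basis.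

How many stages does the path have? The blind forecast that the path would run in one stage holds: the path has a single stage.

Where does the transition state lie? The transition state lies at 47% of the stretch of the path in which the bonds change. The bonds to look at there are C2-C8 and C3-C6. Once 47% of the stretch of the path in which the bonds change lies behind, the electronic energy at B3LYP-D3(BJ)/def2-SVP in the gas phase has come to 20.9 kcal/mol above the minimum at the reactant end of the path; C2-C8 measures 2.25 Å (bond order 0.38), C3-C6 measures 2.25 Å (0.32).

Do these two bonds change together or one after the other? C2-C8 and C3-C6 are about equally far along at the transition state. As for the sequence, the blind forecast that C2-C8 would change before C3-C6 along the path has the numbers leaning for it: the bond orders put C2-C8 slightly ahead, though it does not lead by enough on every measure for a firm call.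

Next, the position of the saddle point on the way: the blind forecast that the transition state would be central does not hold: judged by how far the bond changes have come at the transition state, 36% on average (under 40% early, over 60% late), the transition state is early; the per cent of the stretch says where it lies on the way, which is another measure.

For the height of the pass, the calculation finds a barrier that comes to 25.0 kcal/mol in electronic energy above the minimum at the reactant end of the path at ωB97M-V/def2-TZVP//B3LYP-D3(BJ)/def2-SVP in the gas phase. Beside it stands a barrier that comes to 20.9 kcal/mol in electronic energy above the minimum at the reactant end of the path at B3LYP-D3(BJ)/def2-SVP in the gas phase. The blind forecast of 24.0 kcal/mol for the barrier in electronic energy above the minimum at the reactant end of the path at B3LYP-D3(BJ)/def2-SVP in the gas phase proved 3.1 kcal/mol too high.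

Now look again at C2-C8 and C3-C6. Once 97% of the stretch of the path in which the bonds change lies behind, the electronic energy at B3LYP-D3(BJ)/def2-SVP in the gas phase has come to 17.6 kcal/mol below the minimum at the reactant end of the path; C2-C8 measures 1.66 Å (bond order 0.96), C3-C6 measures 1.72 Å (0.88).

From the point at 97% of that stretch the energy has 15.8 kcal/mol yet to fall to the minimum at the product end of the path. For the step, the calculation gives a reaction energy of -33.4 kcal/mol in electronic energy between the minima at the two ends of the path at B3LYP-D3(BJ)/def2-SVP in the gas phase.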